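The reactant `C[c:1]1[nH][c:2](N)[cH:5][c:4]1O` is a five-membered ring of four carbons and one nitrogen that bears a hydrogen. C1 and C2 are the two ring carbons joined to that nitrogen. C1 carries a methyl group, C2 an amino group. C4, next to C1, carries a hydroxy group, and C5, between C4 and C2, carries only a hydrogen. In the product `C[C:1]12N[C:2]1(N)[CH:5]=[C:4]2O` a new bond C2-C1 forms across the ring. The nitrogen, C1 and C2 then make a three-membered ring, while C1, C4, C5 and C2 make a four-membered ring, and the two small rings share the new bond as their common edge. The double bond that remains in the drawn product lies between C4 and C5. With its labels the step is `C[c:1]1[nH][c:2](N)[cH:5][c:4]1O>>C[C:1]12N[C:2]1(N)[CH:5]=[C:4]2O`.

What would one expect from these structures alone? A forecaster who saw no number reasoned that the product gives up the delocalization of the planar ring and takes on two small fused rings in exchange. It reasoned that the methyl and amino groups would end up on adjacent saturated carbons and would give no help. The forecaster concluded that the product should lie high above the reactant, and that the saddle point should therefore come late, with the barrier expected to stand only a short way above the product. The forecaster held that ring closure with its accompanying pi reorganization would be the only event, so that no second phase should intervene.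

Two conventions are needed for the path itself. For the energies, what follows is electronic energy at B3LYP-D3(BJ)/def2-SVP in the gas phase wherever nothing else is named, with each barrier counted from the minimum at the reactant end of the path. For the bonds, the bond orders are of Wiberg's kind, in the IAO basis.

The quantity to watch in the molecule is the distance between the two carbons that flank the nitrogen. At the top of the profile the calculation gives the following state of the new bond: 34% into the stretch of the path in which the bonds change, the electronic energy at B3LYP-D3(BJ)/def2-SVP in the gas phase stands at 83.8 kcal/mol above the minimum at the reactant end of the path; C2-C1 is 1.85 Å long (bond order 0.42). On the location of the saddle point, the blind forecast that the transition state would be late does not hold: judged by how far the bond changes have come, the transition state is early.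

The height of this point is the barrier of the step. The calculation gives an 83.8 kcal/mol barrier in electronic energy above the minimum at the reactant end of the path at B3LYP-D3(BJ)/def2-SVP in the gas phase. A single-point energy on the same geometry gives an 81.1 kcal/mol barrier in electronic energy above the minimum at the reactant end of the path at ωB97M-V/def2-TZVP//B3LYP-D3(BJ)/def2-SVP in the gas phase. On the height, the blind forecast of 75.0 kcal/mol for the barrier in electronic energy above the minimum at the reactant end of the path at B3LYP-D3(BJ)/def2-SVP in the gas phase came out 8.8 kcal/mol too low.

What remains to look at is the product end of the path, where the bicyclic skeleton is closed and the energy of the two fused rings can be read. There the calculation finds that 97% into the stretch of the path in which the bonds change, the electronic energy at B3LYP-D3(BJ)/def2-SVP in the gas phase stands at 76.2 kcal/mol above the minimum at the reactant end of the path; C2-C1 is 1.52 Å long (bond order 0.85). As to the course of the path between these points, the blind forecast that the path would run in one stage holds: along the path the bonds change in one stage.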